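The question is how high the barrier is for `c1ccc([C:5]([CH:1]=[C:9]=[O:2])=[O:4])cc1.C[C:7](CF)=[O:10]>>C[C@@:7]1(CF)[O:4][C:5](c2ccccc2)=[CH:1][C:9](=[O:2])[O:10]1`, how long the two forming bonds are at the transition state, and where on the path that transition state stands.

The forecaster could see the structures, the bonds that change, the level and the medium, and it could see no computed number. As drawn, from left to right, this step is a [4+2] cycloaddition of an alpha-oxoketene with a carbonyl compound to a 1,3-dioxin-4-one. Partner A is `[O:2]=[C:9]=[CH:1][C:5](=[O:4])c1ccccc1`, which bears C1, O2, O4, C5 and C9, and partner B is `C[C:7](=[O:10])CF`, which bears C7 and O10.

Reading the drawing, C5 bears the phenyl ring and the oxygen O4. C1 joins C5 to C9, and C9 carries O2. In partner B, C7 bears a methyl group, a fluoromethyl group and the oxygen O10. Two new bonds form, O4-C7 and C9-O10. C5-C1 rises to a double bond, while O4-C5, C1-C9 and C7-O10 each drop to a single bond. The product is a six-membered ring.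

The forecaster reasoned that C9 would be the most electrophilic site in the system. It expected the lone pair of O10 to lead the attack on C9. The forecaster concluded that C9-O10 would be short at the saddle point. It judged O4 to be a comparatively weak nucleophile. The forecaster reasoned that the fluoromethyl group would make C7 more receptive. It thought the same group would lower the donor ability of O10. It reasoned that these two effects would partly cancel. The forecaster expected O4-C7 to stay long, since C7 would have to pyramidalize. It concluded that one bond well advanced beside one barely begun would make the transition state central. The forecaster reasoned that partner A should be intrinsically reactive toward carbonyl partners. It thought the phenyl ring on C5 would stabilize the developing charge distribution and hold the barrier down.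

Now to the calculation. What follows is electronic energy at ωB97M-V/def2-TZVP on geometries from B3LYP-D3(BJ)/def2-SVP in the gas phase wherever nothing else is named, with each barrier counted from the separated molecules. The step from the two molecules to the ring carries a reaction energy in electronic energy between the separate, relaxed molecules of the two sides at ωB97M-V/def2-TZVP//B3LYP-D3(BJ)/def2-SVP in the gas phase that comes to -29.9 kcal/mol. The calculation gives a barrier of 3.3 kcal/mol in electronic energy above the separated molecules at ωB97M-V/def2-TZVP//B3LYP-D3(BJ)/def2-SVP in the gas phase. The blind forecast of 16.0 kcal/mol for the barrier in electronic energy above the separated molecules at ωB97M-V/def2-TZVP//B3LYP-D3(BJ)/def2-SVP in the gas phase was 12.7 kcal/mol too high.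

What goes into that climb? The saddle point costs 14.1 kcal/mol of electronic energy to distort partner A into its transition-state shape at B3LYP-D3(BJ)/def2-SVP in the gas phase. It also costs 2.6 kcal/mol of electronic energy to distort partner B into its transition-state shape at B3LYP-D3(BJ)/def2-SVP in the gas phase. Against these stands an electronic interaction energy of -19.4 kcal/mol between the two distorted partners at the transition state at B3LYP-D3(BJ)/def2-SVP in the gas phase. On the frontier orbitals, the gap from the HOMO of partner B to the LUMO of partner A at B3LYP-D3(BJ)/def2-SVP, 5.3 eV, is smaller than the gap from the HOMO of partner A to the LUMO of partner B at B3LYP-D3(BJ)/def2-SVP, 6.3 eV.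

Next comes the geometry of the saddle point, which carries a single imaginary frequency of 141i cm-1. Of the stretching of the two forming bonds in the imaginary mode, C9-O10 makes up 64%. The optimised structure has O4-C7 at 2.24 Å at the transition state. The forecast of 2.45 Å for O4-C7 was 0.21 Å too long. The other forming bond comes out with C9-O10 at 1.98 Å. The forecast of 1.75 Å for C9-O10 was 0.23 Å too short. For scale, the finished ring has O4-C7 at 1.43 Å at the product end of the path and C9-O10 at 1.39 Å.

That leaves the question of where on the path the transition state stands. Charges are IAO charges and bond orders are Wiberg bond orders in the IAO basis, at B3LYP-D3(BJ)/def2-SVP. The two new bonds show an O4-C7 bond order of 0.13 at the transition state and a C9-O10 bond order of 0.27. Inside partner A the saddle point has a C5-C1 bond order of 1.19, an O4-C5 bond order of 1.60 and a C1-C9 bond order of 1.45. Its ketene end has an O2-C9 bond order of 2.02. Partner B has a C7-O10 bond order of 1.64. O4-C7 has made 14% of its change in bond order, and C9-O10 has made 27% of its change in bond order. The two forming bonds have made 21% of their change in bond order on average. The blind forecast that the transition state would be central does not hold: the transition state is early.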